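Bonds to make and break in `[CH3:6][OH:5].CCCC[C:1](C)=[O:3]>>[CH2:6]=[O:5].CCCC[C@H:1](C)[OH:3]`: H6-C1 and H5-O3 form, H6-C6 and O5-H5 break. As drawn, from left to right, this step is an uncatalysed transfer of two hydrogens from an alcohol to a carbonyl group. Note to self, start with the alcohol. It is methanol, `[CH3:6][OH:5]`, with one carbon, C6, and one oxygen, O5. C6 carries three hydrogens, and H6 is one of them; O5 carries H5. The carbonyl partner is the ketone `CCCC[C:1](C)=[O:3]`. C1 is its carbonyl carbon, double-bonded to O3, and C1 also carries a methyl group and an unbranched butyl chain. Neither C1 nor O3 has a hydrogen on it. Nothing else stands on the left of the arrow: no acid, no base, no metal.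

Now the bookkeeping. H6 is attached to carbon on both sides of the arrow: to C6 on the left, to C1 on the right. H5 is attached to oxygen on both sides: to O5 on the left, to O3 on the right. The alcohol gives up one hydrogen from carbon and one from oxygen, and C6-O5 rises to a double bond. The ketone takes one hydrogen on carbon and one on oxygen, and C1-O3 drops to a single bond. The two other hydrogens on C6 stay on C6, and the methyl group and the butyl chain stay on C1 with all their bonds as drawn. The right side holds formaldehyde, `[CH2:6]=[O:5]`, and the secondary alcohol `CCCC[C@H:1](C)[OH:3]`, so the alcohol function now sits on the six-carbon skeleton. Its C1 bears four different groups, methyl, butyl, hydroxyl and the former H6, and it is drawn with one defined configuration.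

B3LYP-D3(BJ)/def2-SVP for energies, geometries and harmonic frequencies alike, ideal gases at 298.15 K and 1 atm each; in this class two molecules meet at the saddle point, and barriers count from the separated molecules. A Gibbs free energy of activation adds to the electronic barrier the changes in zero-point energy, thermal enthalpy and, times minus the temperature, entropy. 24.4 kcal/mol in electronic energy, 33.8 kcal/mol in free energy: a correction of +9.4 kcal/mol. By itself the entropy term is +12.9 kcal/mol: two molecules that moved freely are one unit at the saddle point, and that motion is now vibration. 91 reactions of the class are counted: their median correction is +9.7 kcal/mol, and four of five run from +8.9 kcal/mol to +10.4 kcal/mol; here it lies inside that range. Among these reactions a correction of +9.7 kcal/mol brought the electronic barrier to the one in free energy, within a margin of 0.8 kcal/mol, in at least four cases in five. Here: 24.4 kcal/mol plus 9.7 kcal/mol makes 34.1 kcal/mol, against 33.8 kcal/mol computed: 0.3 kcal/mol apart, inside the margin. With the geometries unchanged, a better level, ωB97M-V/def2-TZVP, gives this step an electronic barrier of 33.2 kcal/mol.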